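What is meant by "the barrier" of this step, `c1cnn2c(N)c(-c3ccc(Br)cc3)c[n:8]c12.C[CH2:1][Br:2]>>[n+:8]1([CH2:1]C)cc(-c2ccc(cc2)Br)c(n2nccc21)N.[Br-:2]`, when one saddle point can be quoted as several numbers?

Let us begin with the bonds: N8-C1 forms and C1-Br2 breaks. N8 is a ring nitrogen in the six-membered ring of `[n:8]1c2n(c(c(-c3ccc(Br)cc3)c1)N)ncc2`; it carries no hydrogen, and both of its ring neighbours are carbons. C1 is the methylene carbon of the bromoethane, bonded to a methyl group and to Br2. In the product, N8 is bonded to C1 and bears a formal positive charge, while Br2 stands alone as bromide with a formal negative charge. The bromine on the benzene ring stays on the same carbon on both sides. The step is a substitution of halide by a pyridine-type nitrogen.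

How high is the saddle point of this step? In which kind of energy is that height quoted, and from where is it counted? These questions need to be kept apart, and a first number needs a stated convention. The measure is gas-phase electronic energy, from the separated molecules, if nothing else is said. A neural network potential named OrbMol v2 gave both geometries and energies.

With that convention in place, this step has a 28.6 kcal/mol barrier above the separated molecules, in electronic energy. One starting conformer lies behind the barrier.

Now take the kind of energy. The treatment of low modes after Grimme gives each vibration an entropy between that of a harmonic oscillator and that of a free rotor, closer to the rotor the softer the vibration, while zero-point energy and enthalpy stay harmonic. Free energy (low modes treated after Grimme, 298 K, 1 atm) instead of electronic energy lifts the barrier from the separated molecules by 12.8 kcal/mol. Quoted this way, this step has a 41.4 kcal/mol barrier above the isolated molecules, in free energy. Both figures describe the one saddle point.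

Now the other question: from where is the count made when two partners meet? Counting from the partners' complex instead of the separate molecules adds 3.4 kcal/mol to the electronic barrier. The step then has a 32.0 kcal/mol barrier above the complex of the two partners, in electronic energy. The free-energy counterpart is a 33.7 kcal/mol barrier above the complex of the two partners, in free energy. The potential stands in for ωB97M-V/def2-TZVPD.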